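Bonds to make and break in `CC(=O)[C:5]#[N+:9][S-:7].CC[C:2]#[C:8]C(=O)OC>>CC[c:2]1[s:7][n:9][c:5](C(C)=O)[c:8]1C(=O)OC`: C5-C8 forms, S7-C2 forms, and no drawn bond breaks outright. As drawn, from left to right, this step is a 1,3-dipolar cycloaddition of a nitrile sulfide to an alkyne. The nitrile sulfide `CC(=O)[C:5]#[N+:9][S-:7]` is a chain of three atoms, with C5 triple-bonded to N9 and N9 single-bonded to S7. Its formal charges are plus on N9 and minus on S7. The carbonyl carbon of an acetyl group stands directly on C5, which bears no hydrogen. The alkyne `CC[C:2]#[C:8]C(=O)OC` has its triple bond between C2 and C8, and neither of those carbons bears a hydrogen either. C2 carries an ethyl group; C8 carries a methyl ester group through the ester's carbonyl carbon. The product `CC[c:2]1[s:7][n:9][c:5](C(C)=O)[c:8]1C(=O)OC` has a five-membered ring containing one sulfur, one nitrogen and three carbons, and it carries no formal charges. In that ring the ethyl-bearing carbon is next to sulfur, and the ester-bearing carbon is next to the acetyl-bearing carbon. Both former triple bonds, C5-N9 and C8-C2, are ring bonds there. Each barrier stands above the separated molecules; the level is B3LYP-D3(BJ)/def2-SVP throughout, and the kind of energy is electronic; a solvent model enters by single points alone, on the geometries optimised in the gas phase. For this step the calculation gives a barrier of 2.9 kcal/mol in the gas phase and of 4.7 kcal/mol in a conductor-like polarizable continuum model of toluene; that makes a shift of +1.8 kcal/mol. With 413 steps of this class counted, this change of medium moves the barrier by +1.3 kcal/mol in the median; +1.0 kcal/mol to +2.0 kcal/mol covers eight of ten steps; this step is one of the counted; it lies within that span. With a further step of the class in view, the barrier in the conductor-like model of toluene is estimated as the one in the gas phase plus 1.3 kcal/mol; the margin on that is 0.7 kcal/mol, the span's greatest distance from the median; the margin is on the shift alone, not on how true the continuum model is; with 0.7 kcal/mol of margin on 1.3 kcal/mol, eight cases of ten share the sign of the shift, while its size runs from +1.0 kcal/mol to +2.0 kcal/mol. Worked through for this step, 2.9 kcal/mol plus 1.3 kcal/mol equals 4.2 kcal/mol, and the calculation in the conductor-like model of toluene has 4.7 kcal/mol, so that 0.5 kcal/mol lies between the two, inside the margin; the barrier in the gas phase, left as it is, lies 1.8 kcal/mol from the value computed in the conductor-like model of toluene.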